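On seeing `C[CH2:8][CH2:9][OH:7].CC(C)[CH:6]=[O:4]>>[O:7]=[CH2:9].CC(C)[CH:6]([OH:4])[CH2:8]C`, the forecaster thought of a group transfer of the ene type with a carbon fragment as the migrating group. Partner A is `C[CH2:8][CH2:9][OH:7]`, which bears O7, H7, C8 and C9, and partner B is `CC(C)[CH:6]=[O:4]`, which bears O4 and C6. The hydroxyl hydrogen H7 moves from O7 to O4, and C8 moves from C9 to C6. So C6-C8 and O4-H7 form, C9-C8 and O7-H7 break, C9-O7 rises to a double bond and C6-O4 drops to a single bond. The six atoms C8, C9, O7, H7, O4 and C6 make up the ring of the transition state.

The forecaster reasoned that the step should be close to balanced, since one carbon-carbon single bond and one oxygen-hydrogen bond would be broken and one of each made. A carbonyl group would also be traded for a carbonyl group. A nearly thermoneutral concerted shift should have its transition state near the middle of the path. The forecaster pictured both carbon-carbon bonds there as long and roughly equal. The forecaster argued that a migrating alkyl group would have to pass through a geometry with a tetrahedral carbon bonded loosely to two centres at once. That passage should cost a great deal. The forecaster judged this all-carbon transfer to be far harder than a corresponding hydride transfer. The forecaster expected a very high barrier, a central transition state and partial bonds of about equal length at C6-C8 and C9-C8.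

The energies need a convention: barriers are counted from the separated molecules; unless something else is named they are given in electronic energy, in the gas phase, at ωB97M-V/def2-TZVP//B3LYP-D3(BJ)/def2-SVP. For the overall step the calculation returns a reaction energy of 5.6 kcal/mol in electronic energy between the separate, relaxed molecules of the two sides at ωB97M-V/def2-TZVP//B3LYP-D3(BJ)/def2-SVP in the gas phase. At this level the step is more uphill than the near balance that the forecaster expected. Reaching the saddle point asks for distortion of both partners. The electronic distortion energy of partner B at B3LYP-D3(BJ)/def2-SVP in the gas phase, 16.2 kcal/mol, is smaller than that of partner A, 98.9 kcal/mol. In that geometry the two partners meet with an electronic interaction energy of -53.4 kcal/mol between the two distorted partners at the transition state at B3LYP-D3(BJ)/def2-SVP in the gas phase. Two figures describe the climb. One is a barrier in electronic energy above the separated molecules at B3LYP-D3(BJ)/def2-SVP in the gas phase that comes to 61.6 kcal/mol. The other, which the convention above names, is a barrier in electronic energy above the separated molecules at ωB97M-V/def2-TZVP//B3LYP-D3(BJ)/def2-SVP in the gas phase that comes to 70.0 kcal/mol. The blind forecast of 56.0 kcal/mol for the barrier in electronic energy above the separated molecules at ωB97M-V/def2-TZVP//B3LYP-D3(BJ)/def2-SVP in the gas phase lies 14.0 kcal/mol under the calculated value.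

The path has a single stage, and at its top stands a saddle point with a single imaginary frequency of 927i cm-1. O7-H7 makes up 52% of the stretching of the four forming and breaking bonds in the imaginary mode, and O4-H7 makes up 37% of the stretching of the four forming and breaking bonds in the imaginary mode. For the carbon skeleton, C9-C8 makes up 6% of the stretching of the four forming and breaking bonds in the imaginary mode, and C6-C8 makes up 5% of the stretching of the four forming and breaking bonds in the imaginary mode.

Now the geometry of the ring. The new carbon bond ends up as C6-C8 at 1.54 Å at the product end of the path, and the optimised structure has C6-C8 at 2.22 Å at the transition state. The forecast of 2.25 Å for C6-C8 is 0.03 Å longer than the calculated value and counts as a hit. The breaking carbon bond starts from C9-C8 at 1.53 Å at the reactant end of the path, and the saddle point has C9-C8 at 2.13 Å at the transition state. The forecast of 2.20 Å for C9-C8 is 0.07 Å longer than the calculated value and counts as a hit. The hydrogen in transit sits between O7-H7 at 1.28 Å and O4-H7 at 1.12 Å. The end values of these two bonds are O7-H7 at 0.97 Å at the reactant end of the path and O4-H7 at 0.97 Å at the product end of the path.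

How far each bond has changed needs a measure: the bond orders are of Wiberg's kind, in the IAO basis and the charges are IAO charges, at B3LYP-D3(BJ)/def2-SVP. Among the bonds that form and break, the bond order of O4-H7 at the transition state, 0.51, is larger than that of C6-C8, 0.41, and the bond order of O7-H7 at the transition state, 0.35, is smaller than that of C9-C8, 0.44. The carbon-oxygen bonds of the ring show a C9-O7 bond order of 1.47 at the transition state and a C6-O4 bond order of 1.37. On the frontier orbitals, the gap from the HOMO of partner A to the LUMO of partner B at B3LYP-D3(BJ)/def2-SVP, 6.5 eV, is smaller than the gap from the HOMO of partner B to the LUMO of partner A at B3LYP-D3(BJ)/def2-SVP, 8.3 eV. Between the partners, partner A has given up 0.06 e of charge at the transition state, and partner B has taken up 0.06 e of charge at the transition state. At O4 the charge runs from a charge of -0.38 e on O4 at the reactant end of the path to a charge of -0.44 e on O4 at the transition state.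

Progress along each bond is the remaining question. C6-C8 stands at 42% of its change in bond order, and C9-C8 stands at 56% of its change in bond order. O4-H7 stands at 60% of its change in bond order, and O7-H7 stands at 61% of its change in bond order. On average the four forming and breaking bonds stand at 55% of their change in bond order. The blind forecast that the transition state would be central holds: the saddle point is central.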